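`[CH:2]#[N+:6][S-:9].c1ccc([C:3]2=[CH:7]CCC2)nc1`

Two bonds have to be made, C2-C7 and S9-C3, and two multiple bonds, C2-N6 and C7-C3, have to give up order in `[CH:2]#[N+:6][S-:9].c1ccc([C:3]2=[CH:7]CCC2)nc1>>c1ccc([C@@:3]23CCC[C@@H:7]2[CH:2]=[N:6][S:9]3)nc1`. The step drawn here, read from left to right, is a 1,3-dipolar cycloaddition of a nitrile sulfide to an alkene.

One molecule, `[CH:2]#[N+:6][S-:9]`, is a chain of three heavy atoms: C2, N6 and S9. C2 carries one hydrogen beside its triple bond to N6. N6 is drawn with a formal positive charge and S9, at the other end, with a formal negative charge; S9 carries no further substituent. The other molecule, `[CH:7]1=[C:3](c2ccccn2)CCC1`, is a cyclopentene whose ring double bond joins C3 and C7. The two alkene carbons differ as drawn. C3 has no hydrogen: it carries a pyridine ring, attached through the carbon next to the pyridine nitrogen, and a ring methylene. C7 carries one hydrogen and the neighbouring ring methylene on its side. Three methylene groups complete the carbocycle. The carbon end of the chain, C2, bonds to C7, the alkene carbon with the hydrogen, and the sulfur end, S9, bonds to C3, the alkene carbon with the pyridine ring.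

The product `[CH:2]1=[N:6][S:9][C@:3]2(c3ccccn3)CCC[C@H:7]12` has a new five-membered ring of C2, N6, S9, C3 and C7, fused to the original carbocycle through C7-C3, which drops to a single bond. C2-N6 is a double bond there, and C2 keeps its hydrogen. C3 now bears S9, the pyridine ring and two ring carbons, and C7 bears C2, its hydrogen and two ring carbons. Both are drawn as stereocentres with a defined configuration.

Gas phase, electronic energies, barriers from the complex of the two partners; the geometries come from B3LYP-D3(BJ)/def2-SVP. From the separated molecules this step's barrier at B3LYP-D3(BJ)/def2-SVP reads 1.3 kcal/mol; they first bind to a complex 12.2 kcal/mol below them, and from that complex the barriers here are counted. The depth of the complex is no sharp number here: in a double-zeta basis close partners borrow each other's basis functions, and that lowers both the complex and the transition state by a few kcal/mol against the separated molecules. From B3LYP-D3(BJ)/def2-SVP to B3LYP-D3(BJ)/def2-TZVP this step's barrier goes from 13.5 kcal/mol to 13.7 kcal/mol: by +0.2 kcal/mol. Over 667 steps of the class, computed alike, that change has a median of +0.7 kcal/mol; its middle eight tenths run from +0.1 kcal/mol to +1.1 kcal/mol: this step lies inside that span. In eight of ten or more of these steps the class's median, added to the barrier at B3LYP-D3(BJ)/def2-SVP, gave the barrier at B3LYP-D3(BJ)/def2-TZVP to within 0.6 kcal/mol: on a next step of the class computed alike allow for that much. On this step itself 13.5 kcal/mol with the median added gives 14.2 kcal/mol, 0.5 kcal/mol from the 13.7 kcal/mol at B3LYP-D3(BJ)/def2-TZVP: within that allowance; with nothing added the two barriers lie 0.2 kcal/mol apart; this step is one of the 667 steps counted.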